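Notes to self on this step, drawing first: `[C@H](c1ccc(cc1)Cl)([N:4](CCC[CH2:3][Br:8])Cc1ccccc1)c1ccc(-c2c[nH]nc2)cc1>>c1(Cl)ccc([C@H](c2ccc(cc2)-c2cn[nH]c2)[N+:4]2([CH2:3]CCC2)Cc2ccccc2)cc1.[Br-:8]`. In the reactant N4 carries three groups: a benzyl group, a stereocentre carbon with a chlorophenyl ring and a phenyl ring bearing a pyrazole ring, and a butyl chain. That chain runs from N4 through three methylene carbons to C3, which holds Br8. C3 is a methylene carbon, with two hydrogens and the chain on it besides Br8.

The reaction is a cyclisation in which an amine expels bromide from its own chain. Two bonds change: N4-C3 forms and C3-Br8 breaks. The benzyl group, the stereocentre and the aromatic rings carry neither of them. In the product N4 has a formal positive charge and Br8 is a bromide anion. The new ring in the product has five ring atoms.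

What does the breaking bond look like in the reactant? The computation yields C3-Br8 of length 1.95 Å at the reactant end of the path. And with both bonds on C3, how long is each at the transition state? Next to that value stands N4-C3 at 2.06 Å and C3-Br8 at 2.50 Å at the saddle. For the new bond there is also an N4-C3 distance of 1.53 Å at the product end of the path.

Lengths alone leave a question open: how much bonding does each of the two carry? Here, GFN2-xTB provided the Wiberg bond orders. The computation finds an N4-C3 bond order of 0.32 at the transition state and a C3-Br8 bond order of 0.56.

Now the energies: how high is the barrier, and where does the step finish? Numbers mean gas-phase free energy (298 K and 1 atm, low modes after Grimme), measured from the minimum on the reactant side, unless noted. The neural network potential OrbMol v2 provided geometries and energies. This ring closure needs a barrier that comes to 32.3 kcal/mol. Last comes a reaction energy that comes to 13.2 kcal/mol between the minima at either end, with the products still together as an ion pair. The barrier comes from one initial conformer. The potential was fitted to ωB97M-V in def2-TZVPD. The uphill reaction energy belongs to the gas phase. A polar solvent stabilises the ammonium and bromide ions, and there such a ring closure runs downhill.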